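`C[N-:9][N+:8]#[C:5]C(F)(F)F.CO/[CH:6]=[CH:4]/C>>CO[C@@H:6]1[C:5](C(F)(F)F)=[N:8][N:9](C)[C@H:4]1C`

`C[N-:9][N+:8]#[C:5]C(F)(F)F.C/[CH:6]=[CH:4]/C>>C[N:9]1[N:8]=[C:5](C(F)(F)F)[C@@H:6](C)[C@@H:4]1C`

Taken from left to right as drawn, each of the two reactions is a 1,3-dipolar cycloaddition of a nitrile imine to an alkene.

Same in both the methoxy member and the methyl member: the left-hand side holds the nitrile imine, a chain of C5, N8 and N9, with a trifluoromethyl group on C5, a methyl group on N9, a triple bond C5-N8, a positive formal charge on N8 and a negative one on N9. Its partner is an alkene, with a double bond C6-C4 and a methyl group on C4. The right-hand side of each is one molecule, a five-membered ring of C4, C6, C5, N8 and N9, with no formal charges. Two bonds are new there: C5-C6 and N9-C4. No bond is gone outright. C6-C4 drops to a single bond, and C5-N8 is a double bond on the right. The one changed group is the substituent on C6: a methoxy group, bound through its oxygen, in the methoxy member, and a methyl group in the methyl member. On both sides it sits directly on C6, an atom whose bonds change. In the ring, that places it on the carbon bonded to C5 and to C4.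

At neither level is a structure relaxed again: reactants and products stand as optimised at B3LYP-D3(BJ)/def2-SVP; lower means more negative or less positive, and a lower member is named only where the two differ by more than 1.0 kcal/mol; right-hand side less left-hand side, taken between the separate, relaxed molecules of the two sides: that is either member's reaction energy; the reaction energies compared are electronic ones, for the gas phase.

For the reaction energy at B3LYP-D3(BJ)/def2-SVP the calculation returns -66.3 kcal/mol for the methoxy member and -71.1 kcal/mol for the methyl member; the two differ by 4.8 kcal/mol, with the methyl member the lower.

At ωB97M-V/def2-TZVP, -70.8 kcal/mol is computed as the reaction energy of the methoxy member, -75.4 kcal/mol as that of the methyl member; the difference comes to 4.6 kcal/mol, and the lower value belongs to the methyl member.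

The difference, the methyl member's reaction energy less the methoxy member's, is itself a reaction energy: that of a formal exchange, the methyl member's reaction run forwards and the methoxy member's run backwards.

On going from B3LYP-D3(BJ)/def2-SVP to ωB97M-V/def2-TZVP the reaction energy of the methoxy member shifts by -4.5 kcal/mol, the one of the methyl member by -4.3 kcal/mol: the difference goes from -4.8 kcal/mol to -4.6 kcal/mol, a change of 0.2 kcal/mol.

In this class, where 178 pairs of 213 reactions are counted, the median shift of a reaction energy is 5.2 kcal/mol in size, the median change of a difference 0.6 kcal/mol; eight in ten differences change by 1.0 kcal/mol or less; of 123 pairs with a lower member at B3LYP-D3(BJ)/def2-SVP, that member is still the lower at ωB97M-V/def2-TZVP in 103, the other one in 3, and the call is too close in 17; this pair was itself counted for the class.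

For a pair of the class that was not counted, take the difference at ωB97M-V/def2-TZVP to be its value at B3LYP-D3(BJ)/def2-SVP: within 1.0 kcal/mol of that value eight times out of ten; the ranking is kept in 103 of 123 ranked pairs; for a single reaction energy the median shift is 5.2 kcal/mol: at least twice a difference's 0.6 kcal/mol; the 1.0 kcal/mol reflects how the differences scatter, not how accurate either level is.

Carried over unchanged, this pair's difference would be off by 0.2 kcal/mol, within the 1.0 kcal/mol allowed; the ranking is the same both times: the methyl member lies lower at B3LYP-D3(BJ)/def2-SVP and at ωB97M-V/def2-TZVP.

How often such an estimate holds was counted on some computed cases of the class; for further cases it may hold less often.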